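`c1ccc(O/[CH:1]=[CH:5]/[O:8][CH2:6][C:2]#[CH:3])cc1>>c1ccc(O[C@@H:1]([CH:3]=[C:2]=[CH2:6])[CH:5]=[O:8])cc1`

`CC(C)(C)O/[CH:1]=[CH:5]/[O:8][CH2:6][C:2]#[CH:3]>>CC(C)(C)O[C@H:1]([CH:3]=[C:2]=[CH2:6])[CH:5]=[O:8]`

The pair shown is made of two reactions of a single class: each time, from left to right as drawn, a propargyl Claisen-type [3,3]-sigmatropic rearrangement to an allene.

Common to the phenoxy member and the tert-butoxy member is a chain of six atoms, running C1, C5, O8, C6, C2, C3. On the left-hand side of each reaction stands an enol ether: C1 and C5 share a double bond, and O8 links C5 to the propargyl carbon C6, whose neighbour C2 carries a triple bond to the terminal carbon C3. On the right-hand side stands an aldehyde with C5 as its carbonyl carbon and O8 as its oxygen; C1, next to it, bears the allene made up of C3, C2 and C6, with C6 as the methylene end. The right-hand side has the new bond C1-C3, absent on the left, and O8-C6 is gone. C5-O8 rises to a double bond, C6-C2 rises to a double bond, C1-C5 drops to a single bond, and C2-C3, triple on the left, is double on the right. The one group changed stands on C1: a phenoxy group in the phenoxy member, a tert-butoxy group in the tert-butoxy member. On both sides of each reaction this group is bonded through its oxygen directly to C1, an atom whose bonds change.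

Either member's reaction energy is a difference between the reactant and the product, each at its lowest located minimum: right-hand side less left-hand side; at neither level is a structure relaxed again: reactants and products stand as optimised at B3LYP-D3(BJ)/def2-SVP; which member has the lower, that is the more negative, reaction energy is said only for differences above 1.0 kcal/mol; the reaction energies compared are electronic ones, for the gas phase. The reaction energies at B3LYP/def2-SVP are -22.5 kcal/mol (the phenoxy member) and -22.3 kcal/mol (the tert-butoxy member): a difference of 0.2 kcal/mol, too close to call. At B3LYP-D3(BJ)/def2-SVP, -25.3 kcal/mol is computed as the reaction energy of the phenoxy member, -24.0 kcal/mol as that of the tert-butoxy member: the phenoxy member is lower in reaction energy by 1.3 kcal/mol. On paper, the tert-butoxy member's reaction forwards and the phenoxy member's backwards add up to an exchange, whose energy is the tert-butoxy member's reaction energy less the phenoxy member's. On going from B3LYP/def2-SVP to B3LYP-D3(BJ)/def2-SVP the reaction energy of the phenoxy member shifts by -2.8 kcal/mol, the one of the tert-butoxy member by -1.7 kcal/mol; the difference reads +0.2 kcal/mol at B3LYP/def2-SVP and +1.3 kcal/mol at B3LYP-D3(BJ)/def2-SVP and so changes by 1.1 kcal/mol. The count for this class covers 79 pairs built from 54 reactions: this change of level shifts a reaction energy by 1.9 kcal/mol and the difference within a pair by 0.8 kcal/mol, median sizes; in eight pairs out of ten the difference changes by at most 1.5 kcal/mol; ranking is possible at B3LYP/def2-SVP for 72 pairs: at B3LYP-D3(BJ)/def2-SVP the ranking comes out the same in 67, opposite in none, too close to call in 5; this pair is one of the pairs counted for the class. If a further pair from the class is to be judged, the difference at B3LYP-D3(BJ)/def2-SVP can be put equal to the one at B3LYP/def2-SVP, a rule that is off by 1.5 kcal/mol or less eight times out of ten; the lower member stays the lower in 67 of 72 pairs that can be ranked; for a single reaction energy the median shift is 1.9 kcal/mol: at least twice a difference's 0.8 kcal/mol; the accuracy of either level is not what these counts test. Held against that rule, this pair's difference changes by 1.1 kcal/mol, within the rule's 1.5 kcal/mol; at B3LYP/def2-SVP no lower member can be named, while at B3LYP-D3(BJ)/def2-SVP the phenoxy member lies lower.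

How often such an estimate holds was counted on some computed cases of the class; for further cases it may hold less often.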